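`C/[N:1]=[CH:7]/[O:8][c:6]1ccc(-c2ccc(C#N)cc2)cn1`

The imine nitrogen N1 carries a methyl group and is double-bonded to C7, a carbon with one hydrogen. C7 also holds O8, and O8 is bonded to C6 of a six-membered pyridine ring. The ring nitrogen sits right next to C6, and a cyanophenyl group stands on the ring carbon opposite C6. Drawn out, the step is `C/[N:1]=[CH:7]/[O:8][c:6]1ccc(-c2ccc(C#N)cc2)cn1>>C[N:1]([CH:7]=[O:8])[c:6]1ccc(-c2ccc(C#N)cc2)cn1`. As drawn, from left to right, this step is a Chapman rearrangement. C6-N1 forms and C6-O8 breaks, so the pyridine ring passes from O8 to N1. In the same step C7-N1 drops to a single bond and O8-C7 rises to a double bond, which leaves a formyl group on N1.

From these groups one would expect the ring nitrogen and the cyanophenyl group to pull electron density away from C6 and to make it a good target for N1. The forecaster pictured N1 attacking C6 with O8 leaving and both atoms tied through C7. It reasoned that on such an activated ring N1 would bond to C6 before C6-O8 had stretched much. The forecaster concluded that the transition state would lie midway in overall progress. With such a good leaving group held in the molecule, no true intermediate should survive, and the path should run in one stage over a single saddle point. The forecaster expected the activated ring to ease the barrier and the geometric cost of the tie through C7 to add to it.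

Now to the calculation. Unless the sentence names something else, read every energy as electronic energy at B3LYP-D3(BJ)/def2-SVP in the gas phase and every barrier as measured from the minimum at the reactant end of the path. By bond order is meant the Wiberg bond order in the IAO basis, by charge the IAO charge.

Watch N1 and O8 at C6. 25% into the stretch of the path in which the bonds change, the electronic energy at B3LYP-D3(BJ)/def2-SVP in the gas phase stands at 34.9 kcal/mol above the minimum at the reactant end of the path; C6-N1 is 1.92 Å long (bond order 0.34), C6-O8 is 1.58 Å long (0.72).

Where does the transition state lie? The transition state lies at 33% of the stretch of the path in which the bonds change. And do C6-N1 and C6-O8 change together or one after the other? The blind forecast that C6-N1 would change before C6-O8 along the path does not hold: along the path C6-N1 and C6-O8 change together. Bond by bond, C6-N1 reaches half of its change at 35% of the stretch of the path in which the bonds change, and C6-O8 reaches half of its change at 37% of that stretch. How far have the bonds come at the transition state? The blind forecast that the transition state would be central holds: judged by how far the bond changes have come at the transition state, 44% on average (under 40% early, over 60% late), the transition state is central; the per cent of the stretch says where it lies on the way, which is another measure. As for the shape of the path, the blind forecast that the path would run in one stage holds: the path has a single stage.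

For the height of the saddle point, the calculation gives a barrier of 38.9 kcal/mol in electronic energy above the minimum at the reactant end of the path at ωB97M-V/def2-TZVP//B3LYP-D3(BJ)/def2-SVP in the gas phase. The path's own barrier is a barrier of 37.4 kcal/mol in electronic energy above the minimum at the reactant end of the path at B3LYP-D3(BJ)/def2-SVP in the gas phase. The blind forecast of 30.0 kcal/mol for the barrier in electronic energy above the minimum at the reactant end of the path at B3LYP-D3(BJ)/def2-SVP in the gas phase proved 7.4 kcal/mol too low.

Beyond the saddle point, return to C6-N1 and C6-O8. 51% into the stretch of the path in which the bonds change, the electronic energy at B3LYP-D3(BJ)/def2-SVP in the gas phase stands at 24.7 kcal/mol above the minimum at the reactant end of the path; C6-N1 is 1.62 Å long (bond order 0.80), C6-O8 is 1.94 Å long (0.23). From the point at 51% of that stretch the energy has 49.9 kcal/mol yet to fall to the minimum at the product end of the path. The step has a -25.2 kcal/mol reaction energy in electronic energy between the minima at the two ends of the path at B3LYP-D3(BJ)/def2-SVP in the gas phase.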